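I start from the drawing: `O=C[C:1]([CH:8]=[CH2:4])=[CH2:2].Clc1ccccc1[CH:5]=[O:3]>>O=C[C:1]1=[CH:8][CH2:4][O:3][C@@H:5](c2ccccc2Cl)[CH2:2]1`. C1 carries the formyl group. C1 is double-bonded to C2, a methylene end, and single-bonded to C8. C8 is double-bonded to C4, the other methylene end. In the other molecule, C5 is the aldehyde carbon, O3 is its oxygen, and C5 bears a phenyl ring with chlorine in the ortho position.

The step drawn here, read from left to right, is a hetero-Diels-Alder reaction of a diene with a heterodienophile.

Two bonds must form: C2-C5 and C4-O3. C5-O3 drops to a single bond. C2-C1 and C8-C4 drop to single bonds too. C1-C8 rises to a double bond. The drawn product has a six-membered ring containing O3. The transition state here is endo, with six reacting atoms in its ring.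

Now the forecast. The forecaster judged the electronic match poor. It reasoned that the carbonyl group was a reluctant partner because its pi bond was strong and polarized. The forecaster reasoned that the formyl group lowered the electron density of the diene. The forecaster expected that poor match to show in the barrier. For the overall energy, two sigma bonds replacing two pi bonds should release energy. It expected less release than in an all-carbon case since the carbon-oxygen pi bond lost was strong. It also reasoned that the aldehyde lost its conjugation with the aryl ring. The formyl group should stay conjugated with the new alkene, and that should help.

I need an energy now. Here the level is ωB97M-V/def2-TZVP//B3LYP-D3(BJ)/def2-SVP in the gas phase, energies are told in electronic energy and a barrier is measured from the separated molecules, save where something else is named. The calculation gives a barrier that comes to 21.1 kcal/mol above the separated molecules, in electronic energy at ωB97M-V/def2-TZVP//B3LYP-D3(BJ)/def2-SVP in the gas phase. On the climb itself, the blind forecast of 28.0 kcal/mol for the barrier in electronic energy above the separated molecules at ωB97M-V/def2-TZVP//B3LYP-D3(BJ)/def2-SVP in the gas phase was 6.9 kcal/mol too high.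

I take the kinds of energy in turn. Zero-point motion brings a barrier that comes to 22.7 kcal/mol above the separated molecules, in electronic energy with zero-point energy at ωB97M-V/def2-TZVP//B3LYP-D3(BJ)/def2-SVP in the gas phase.

The enthalpy of activation is the heat content of the saddle point minus that of the separated molecules, with vibrational and thermal terms included at constant pressure. I write down a barrier that comes to 21.9 kcal/mol above the separated molecules, in enthalpy at ωB97M-V/def2-TZVP//B3LYP-D3(BJ)/def2-SVP in the gas phase.

Now free energy. The harmonic treatment yields a barrier that comes to 36.6 kcal/mol above the separated molecules, in free energy (harmonic, 1 atm) at ωB97M-V/def2-TZVP//B3LYP-D3(BJ)/def2-SVP in the gas phase. The low modes get their own treatment, and I note a barrier that comes to 37.5 kcal/mol above the separated molecules, in free energy (low modes after Grimme, 1 atm) at ωB97M-V/def2-TZVP//B3LYP-D3(BJ)/def2-SVP in the gas phase.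

Now the standard state. The harmonic route arrives at a barrier that comes to 34.7 kcal/mol above the separated molecules, in free energy (harmonic, 1 M) at ωB97M-V/def2-TZVP//B3LYP-D3(BJ)/def2-SVP in the gas phase. The Grimme route arrives at a barrier that comes to 35.6 kcal/mol above the separated molecules, in free energy (low modes after Grimme, 1 M) at ωB97M-V/def2-TZVP//B3LYP-D3(BJ)/def2-SVP in the gas phase.

Now the level of theory. The barrier in electronic energy above the separated molecules in the gas phase, always with the saddle point and the minima on both sides as optimised at B3LYP-D3(BJ)/def2-SVP, comes to 15.6 kcal/mol at B3LYP-D3(BJ)/def2-SVP, 19.5 kcal/mol at B3LYP-D3(BJ)/def2-TZVP, 13.6 kcal/mol at PBE0-D3(BJ)/def2-SVP, 23.2 kcal/mol at ωB97X-D/def2-TZVP and 21.1 kcal/mol at ωB97M-V/def2-TZVP. From B3LYP-D3(BJ)/def2-SVP to ωB97X-D/def2-TZVP//B3LYP-D3(BJ)/def2-SVP the barrier, counted from the separated molecules, rises by 7.6 kcal/mol; both barriers are in electronic energy in the gas phase.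

Two shifts of the surroundings come last. The barrier, counted from the separated molecules, moves by 0.3 kcal/mol on the way from the gas phase into the SMD (solvation model based on density) continuum model of acetonitrile, at B3LYP-D3(BJ)/def2-SVP, in electronic energy: the two values count as about the same. The barrier, counted from the separated molecules, moves by 0.7 kcal/mol on the way from the gas phase into the SMD (solvation model based on density) continuum model of toluene, at B3LYP-D3(BJ)/def2-SVP, in electronic energy: the two values count as about the same.

Where does the step lead? The path ends with a reaction energy that comes to -21.6 kcal/mol between the minima at the two ends of the path, in electronic energy at ωB97M-V/def2-TZVP//B3LYP-D3(BJ)/def2-SVP in the gas phase. The two sides also show a reaction energy that comes to -30.5 kcal/mol between the separate, relaxed molecules of the two sides, in electronic energy at ωB97M-V/def2-TZVP//B3LYP-D3(BJ)/def2-SVP in the gas phase. The blind forecast of -17.0 kcal/mol for the reaction energy in electronic energy between the separate, relaxed molecules of the two sides at ωB97M-V/def2-TZVP//B3LYP-D3(BJ)/def2-SVP in the gas phase was 13.5 kcal/mol too high.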